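What sits on the reacting atoms of `CC[N-:8]/[N+:2](C)=[N:6]/C.C1C[CH:7]=[CH:1]O1>>CC[N:8]1[N:2](C)[N:6](C)[C@@H:7]2CCO[C@H:1]12`? N8 carries an ethyl group and the formal negative charge, N2 carries a methyl group and the formal positive charge, and N6 carries a methyl group and the double bond to N2. In the five-membered ring of the other molecule, C1 bears the ring oxygen, C7 bears a methylene group of the ring, and the two share the double bond. The step drawn here, read from left to right, is a 1,3-dipolar cycloaddition of an azimine to an alkene. Two bonds have to form, N6-C7 and N8-C1, while C7-C1 drops to a single bond, as does N6-N2. A new ring of five atoms closes through N8, N2, N6, C7 and C1, fused to the ring that holds the oxygen.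

How high should the climb be, judged from these structures alone? The forecaster judged the dipole reactive and poorly stabilized. It expected the alkene to be a good match for that dipole. The barrier should then lie below that of a simple alkene with a stabilized dipole. And where should the step end? The reaction should run downhill, since two strong carbon-nitrogen sigma bonds would replace two pi bonds. The forecaster reasoned that weak nitrogen-nitrogen single bonds and lone-pair repulsion among the three adjacent nitrogens would temper that gain.

A height means nothing until one asks what it is counted in and from where: unless the sentence names something else, read every energy as electronic energy at ωB97M-V/def2-TZVP on geometries from B3LYP-D3(BJ)/def2-SVP in the gas phase and every barrier as measured from the separated molecules. On that footing the calculation arrives at a barrier of 20.4 kcal/mol at ωB97M-V/def2-TZVP//B3LYP-D3(BJ)/def2-SVP in the gas phase, in electronic energy, above the separated molecules. The blind forecast of 14.0 kcal/mol for the barrier in electronic energy above the separated molecules at ωB97M-V/def2-TZVP//B3LYP-D3(BJ)/def2-SVP in the gas phase lies 6.4 kcal/mol under the calculated value.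

Is a bare electronic energy the quantity to quote? Zero-point energy is the vibrational energy a molecule keeps even at absolute zero, a term the bare electronic energy leaves out. With this term in place, the climb comes to a barrier of 21.9 kcal/mol at ωB97M-V/def2-TZVP//B3LYP-D3(BJ)/def2-SVP in the gas phase, in electronic energy with zero-point energy, above the separated molecules. Going from electronic energy to electronic energy with zero-point energy at B3LYP-D3(BJ)/def2-SVP in the gas phase raises the barrier, counted from the separated molecules, by 1.5 kcal/mol.

Enthalpy is the next candidate, with a barrier of 21.2 kcal/mol at ωB97M-V/def2-TZVP//B3LYP-D3(BJ)/def2-SVP in the gas phase, in enthalpy, above the separated molecules. Going from electronic energy to enthalpy at B3LYP-D3(BJ)/def2-SVP in the gas phase moves the barrier, counted from the separated molecules, by 0.8 kcal/mol: the two values count as about the same.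

What happens on the way to free energy? The harmonic treatment yields a barrier of 35.4 kcal/mol at ωB97M-V/def2-TZVP//B3LYP-D3(BJ)/def2-SVP in the gas phase, in free energy (harmonic, 1 atm), above the separated molecules. Going from electronic energy to free energy (harmonic, 1 atm) at B3LYP-D3(BJ)/def2-SVP in the gas phase raises the barrier, counted from the separated molecules, by 15.0 kcal/mol.

How far does the handling of the low modes matter? The version after Grimme stands at a barrier of 35.7 kcal/mol at ωB97M-V/def2-TZVP//B3LYP-D3(BJ)/def2-SVP in the gas phase, in free energy (low modes after Grimme, 1 atm), above the separated molecules. Going from electronic energy to free energy (low modes after Grimme, 1 atm) at B3LYP-D3(BJ)/def2-SVP in the gas phase raises the barrier, counted from the separated molecules, by 15.3 kcal/mol.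

One choice is still open, the standard state. The other standard state yields a barrier of 33.5 kcal/mol at ωB97M-V/def2-TZVP//B3LYP-D3(BJ)/def2-SVP in the gas phase, in free energy (harmonic, 1 M), above the separated molecules and a barrier of 33.8 kcal/mol at ωB97M-V/def2-TZVP//B3LYP-D3(BJ)/def2-SVP in the gas phase, in free energy (low modes after Grimme, 1 M), above the separated molecules.

Where does the step lead? The path ends with a -30.5 kcal/mol reaction energy at ωB97M-V/def2-TZVP//B3LYP-D3(BJ)/def2-SVP in the gas phase, in electronic energy, between the minima at the two ends of the path. A second value is a -25.0 kcal/mol reaction energy at B3LYP-D3(BJ)/def2-SVP in the gas phase, in electronic energy, between the minima at the two ends of the path. The calculation also finds a -38.8 kcal/mol reaction energy at ωB97M-V/def2-TZVP//B3LYP-D3(BJ)/def2-SVP in the gas phase, in electronic energy, between the separate, relaxed molecules of the two sides. The blind forecast of -30.0 kcal/mol for the reaction energy in electronic energy between the separate, relaxed molecules of the two sides at ωB97M-V/def2-TZVP//B3LYP-D3(BJ)/def2-SVP in the gas phase lies 8.8 kcal/mol over the calculated value.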